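A: We start at the reactant end of the path, with `C[c:5]1[n:9][n:3][n:8](-c2ccccc2OC(F)(F)F)[n:7]1`. It is a five-membered ring of C5, N9, N3, N8 and N7: four nitrogens and one carbon. C5 carries a methyl group. N8 carries a benzene ring, and a trifluoromethoxy group stands on the ring position next to that link.

B: And what is drawn on the other side?

A: The step as drawn is `C[c:5]1[n:9][n:3][n:8](-c2ccccc2OC(F)(F)F)[n:7]1>>C[C:5]#[N+:7][N-:8]c1ccccc1OC(F)(F)F.[N:9]#[N:3]`. As drawn, from left to right, this step is a loss of dinitrogen from a 2-substituted tetrazole to a nitrile imine.

B: Which bonds have to go?

A: C5-N9 and N8-N3 break. N3 and N9 leave as `[N:9]#[N:3]`, where N3-N9 is drawn as a triple bond. C5, N7 and N8 stay in `C[C:5]#[N+:7][N-:8]c1ccccc1OC(F)(F)F` with the methyl group and the aryl ring. There C5-N7 is drawn as a triple bond, N7 bears the positive formal charge and N8 the negative one.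

B: How do we track the two breaking bonds?

A: By their lengths, their bond orders and the energy at each point. By bond order is meant the Wiberg bond order in the IAO basis, by charge the IAO charge. Unless something else is named, barriers are counted from the minimum at the reactant end of the path and given in electronic energy, in the gas phase, at B3LYP-D3(BJ)/def2-SVP.

B: Then take me along the path from the ring.

A: Watch N3 on its bond to N8, and C5 on its bond to N9. 23% of the way along the stretch of the path in which the bonds change, the electronic energy at B3LYP-D3(BJ)/def2-SVP in the gas phase lies 22.7 kcal/mol above the minimum at the reactant end of the path; C5-N9 measures 1.40 Å (bond order 1.14), N8-N3 measures 1.77 Å (0.76).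

B: Where does the transition state lie?

A: The transition state is reached at 60% of the stretch of the path in which the bonds change. The calculation gives a 34.1 kcal/mol barrier at B3LYP-D3(BJ)/def2-SVP in the gas phase, in electronic energy, above the minimum at the reactant end of the path for reaching it. Beside that figure stands a 42.6 kcal/mol barrier at ωB97M-V/def2-TZVP//B3LYP-D3(BJ)/def2-SVP in the gas phase, in electronic energy, above the minimum at the reactant end of the path.

B: And by bond order, how far along is that saddle point?

A: The two breaking bonds have made 67% of their change in bond order at the transition state, on average: by that measure (under 40% early, over 60% late) it is late; where it lies on the way, in per cent of the stretch, is another measure.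

B: Do C5-N9 and N8-N3 change together or one after the other?

A: Along the path C5-N9 lags behind N8-N3. The path runs in one stage.

B: Give me the two bonds one at a time.

A: N8-N3 has made half of its change by 32% of the stretch of the path in which the bonds change. For the other bond, C5-N9 has made half of its change by 55% of that stretch.

B: Carry on past the saddle point, to the last part of that stretch.

A: Back to N8-N3 and C5-N9. 97% of the way along the stretch of the path in which the bonds change, the electronic energy at B3LYP-D3(BJ)/def2-SVP in the gas phase lies 21.2 kcal/mol above the minimum at the reactant end of the path; C5-N9 measures 2.37 Å (bond order 0.08), N8-N3 measures 2.47 Å (0.08). The point at 97% of that stretch is not the path's end: its energy stands 9.0 kcal/mol above the minimum at the product end of the path. The step comes out with a 12.2 kcal/mol reaction energy at B3LYP-D3(BJ)/def2-SVP in the gas phase, in electronic energy, between the minima at the two ends of the path.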